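`N#Cc1cccc([C@@H:4]([CH:6]=[CH2:2])[S:7][C:8]#[N:3])c1`

Let me see what I have. C4 carries three things: the aryl ring, S7, and the vinyl arm made of C6 and C2. The ring has a cyano group meta to C4. S7 is bonded to C8, and C8 ends in a triple bond to N3. So a thiocyanate group sits on a carbon next to the ring. C2 is the methylene end of the double bond, at the far end of the arm.

I write the step out: `N#Cc1cccc([C@@H:4]([CH:6]=[CH2:2])[S:7][C:8]#[N:3])c1>>N#Cc1cccc(/[CH:4]=[CH:6]/[CH2:2][N:3]=[C:8]=[S:7])c1`.

I compare the two sides. N3-C2 forms and S7-C4 breaks. C4-C6 rises to a double bond. C6-C2 drops to a single bond. C8-S7 rises to a double bond, and C8-N3 drops from a triple to a double bond. The atoms C4, C6, C2, N3, C8 and S7 make up the ring of six at the transition state.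

As drawn, from left to right, this step is a [3,3]-sigmatropic rearrangement of an allylic cyanate or thiocyanate to an isocyanate or isothiocyanate.

What would one expect from the structures alone? The forecaster reasoned that S7-C4 would be long and weak from the start. It reasoned that the ring would take up the character developing at C4 as that bond stretched. The forecaster argued that the sulfur end would be a good leaving partner. The forecaster argued that the nitrogen end would still be a weak nucleophile at that stage. The forecaster concluded that S7-C4 would change before N3-C2. The forecaster expected both changes to pass through one saddle point, in one stage. The forecaster judged that the transition state would be central. The forecaster reasoned from the benzylic help at C4 to an estimate of the barrier.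

Now the calculation. I need its terms: what follows is electronic energy at B3LYP-D3(BJ)/def2-SVP in the gas phase, with each barrier counted from the minimum at the reactant end of the path, wherever nothing else is named. By bond order is meant the Wiberg bond order in the IAO basis, by charge the IAO charge.

Where does the transition state lie? The transition state lies at 49% of the stretch of the path in which the bonds change.

I look at N3-C2 and S7-C4 there. 49% of the way along the stretch of the path in which the bonds change, the electronic energy at B3LYP-D3(BJ)/def2-SVP in the gas phase lies 12.4 kcal/mol above the minimum at the reactant end of the path; N3-C2 measures 2.25 Å (bond order 0.24), S7-C4 measures 2.65 Å (0.29).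

How high is the climb? The calculation has a 22.7 kcal/mol barrier at ωB97M-V/def2-TZVP//B3LYP-D3(BJ)/def2-SVP in the gas phase, in electronic energy, above the minimum at the reactant end of the path. Beside it stands a 12.4 kcal/mol barrier at B3LYP-D3(BJ)/def2-SVP in the gas phase, in electronic energy, above the minimum at the reactant end of the path. The blind forecast of 23.0 kcal/mol for the barrier in electronic energy above the minimum at the reactant end of the path at B3LYP-D3(BJ)/def2-SVP in the gas phase turned out 10.6 kcal/mol too high.

Now the position of the saddle point. The blind forecast that the transition state would be central holds: early or late is judged here by the bond orders: on average the two forming and breaking bonds have come 46% of their way at the transition state (early under 40%, late over 60%), which makes it central; the place on the way, in per cent of the stretch, is a second measure.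

Do these two bonds change together, or one after the other? The blind forecast that S7-C4 would change before N3-C2 along the path holds: along the path N3-C2 lags behind S7-C4. S7-C4 reaches half of its change at 34% of the stretch of the path in which the bonds change, and N3-C2 reaches half of its change at 64% of that stretch.

The blind forecast that the path would run in one stage holds: along the path the bonds change in one stage.

I stay with N3-C2 and S7-C4 and move on along the path. 76% of the way along the stretch of the path in which the bonds change, the electronic energy at B3LYP-D3(BJ)/def2-SVP in the gas phase lies 2.5 kcal/mol above the minimum at the reactant end of the path; N3-C2 measures 1.68 Å (bond order 0.75), S7-C4 measures 2.86 Å (0.07).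

At 76% of that stretch the path is not yet at its end: the energy there lies 19.0 kcal/mol above the minimum at the product end of the path. The whole step has a -16.5 kcal/mol reaction energy at B3LYP-D3(BJ)/def2-SVP in the gas phase, in electronic energy, between the minima at the two ends of the path. This step's reaction energy is better taken from ωB97M-V/def2-TZVP, which on the same geometries gives -7.5 kcal/mol.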